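Which bonds form and which break in `CN(O)[C:2](=[CH2:5])[CH2:4][CH2:10][NH2:8]>>CN(O)[C:2]([CH3:5])=[CH2:4].[NH:8]=[CH2:10]` and in `C[C:13](=O)[N:9](C)[CH:7](C)[O:12]O>>C/[N:9]=[CH:7]\C.C[C:13](=O)[O:12]O`? An arrow is a claim, and a claim gets checked atom by atom, so call these the first reaction and the second reaction and take them in that order.

The first reaction comes up now. One bond forms, C5-H8, and two break, N8-H8 and C4-C10. Are those three enough to carry the reactant over to the products? Trace them. The reactant `CN(O)[C:2](=[CH2:5])[CH2:4][CH2:10][NH2:8]` is built around C2, a carbon with three neighbours: the methylene end C5, joined to it by a double bond; a nitrogen that bears a methyl group and a hydroxy group; and C4, the start of a chain. That chain consists of the two methylene groups C4 and C10 and the amino group on N8, whose two hydrogens include H8. C4-C10 breaks in the middle of the chain, so the molecule comes apart into two molecules. H8 leaves N8 and lands on C5, which turns the methylene end into a methyl group. Three other bonds keep their atoms and change their order as drawn. C10-N8 rises to a double bond, C4-C2 rises to a double bond, and C2-C5 drops to a single bond. So the carbon-carbon double bond has moved by one place: it stood between C2 and C5, and it now stands between C2 and C4. The products are `CN(O)[C:2]([CH3:5])=[CH2:4]`, an alkene in which C2 keeps its nitrogen with the methyl and hydroxy groups, and `[NH:8]=[CH2:10]`, an imine of C10 and N8 that bears hydrogens and nothing else. Three things stand at the end that were absent at the start: a methyl group on C2, a carbon-nitrogen double bond and a second molecule. The hydroxy group, the methyl group on nitrogen and that nitrogen itself are spectators, with every bond of theirs the same on both sides of the arrow. Walk round the changing atoms and they close on themselves: at the transition state of the calculation the reacting atoms form a ring of six atoms, C2, C5, H8, N8, C10 and C4.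

The second reaction comes next, and its atoms get the same treatment. Here too one bond forms, C13-O12, and two break, N9-C13 and C7-O12. The reactant `C[C:13](=O)[N:9](C)[CH:7](C)[O:12]O` is an amide: C13 carries a methyl group and a carbonyl oxygen and is bonded to N9, and N9 carries a methyl group and C7. C7 bears one hydrogen, a methyl group and O12, the inner oxygen of a hydroperoxy group, which puts C7 between a nitrogen and an oxygen. N9-C13 breaks, so the acetyl group leaves nitrogen. C13-O12 forms, so that same acetyl group arrives on oxygen. C7-O12 breaks, which cuts the peroxide away from C7, and C7-N9 rises to a double bond. The products are `C/[N:9]=[CH:7]\C`, an imine with a methyl group on N9 and a methyl group on C7, and `C[C:13](=O)[O:12]O`, a peroxy acid in which C13 keeps its methyl group and carbonyl oxygen and now holds O12. The oxygen-oxygen bond stands on both sides of the arrow, and so does every bond to hydrogen: the hydrogen on C7, the one on the outer oxygen and those of the three methyl groups. What travels here is a carbon, C13, and the reacting atoms form a ring of four atoms at the transition state: C13, N9, C7 and O12.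

Now set the two drawings against each other. Each one splits a single molecule into two, and each delivers an imine, with a carbon-nitrogen double bond that was a single bond in the reactant. In each, a nitrogen gives up a group, a hydrogen in the first reaction and an acetyl group in the second, and the carbon next to that nitrogen gives up a bond as well, to carbon in the first reaction and to oxygen in the second. They part in much else. The first reactant holds a carbon-carbon double bond and an amino group, the second an amide and a hydroperoxy group; one ring of reacting atoms has six members and the other four; one drawing ends with an alkene, the other with a peroxy acid. Count the atoms at the changing bonds and the molecules on each side of the arrow: one or more of the bonds that form or break in the first reaction end at a hydrogen atom, in the second reaction none does; both start from one molecule and end as more than one; the two are paired because their electronic barriers lie within 5.0 kcal/mol, their heavy atoms within three, they share no molecule and are not of one class.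

Each drawing now has its ring counted and its changing bonds named, and a sceptic asks for the calculation on both. Each barrier is counted from the minimum at the reactant end of the path; all stand at ωB97M-V/def2-TZVP on geometries from B3LYP-D3(BJ)/def2-SVP in the gas phase. Temperature 298.15 K; zero-point and thermal terms from a frequency calculation at B3LYP-D3(BJ)/def2-SVP. From electronic energy to free energy, the first reaction's barrier in kcal/mol reads 49.2 (electronic energy), 44.6 (zero-point energy added), 44.5 (enthalpy), 44.7 (free energy, harmonic, 1 atm), 44.6 (free energy, low modes after Grimme, 1 M). From electronic energy to free energy, the second reaction's barrier in kcal/mol reads 50.6 (electronic energy), 48.3 (zero-point energy added), 48.1 (enthalpy), 48.9 (free energy, harmonic, 1 atm), 48.6 (free energy, low modes after Grimme, 1 M).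

Look at the left side of each arrow again: one molecule stands there in the first reaction and one in the second. From 1 atm to 1 M neither free-energy barrier moves: in each reaction one species becomes one saddle point. Apart from the standard state, the last step moves the first reaction's barrier by -0.1 and the second's by -0.3 kcal/mol: the low modes' treatment after Grimme.

The second reaction's barrier is the higher in both: by 1.4 kcal/mol in electronic energy and by 4.0 kcal/mol in free energy (low modes after Grimme, 1 M), a gap wider by 2.6 kcal/mol. Step by step, the first reaction's barrier less the second's changes by -2.3 with zero-point energy, by +0.1 on the way to enthalpy, by -0.6 on the way to free energy and by +0.2 kcal/mol in the last step: together -2.6 kcal/mol, from -1.4 kcal/mol in electronic energy to -4.0 kcal/mol in free energy (low modes after Grimme, 1 M); a plus raises the first reaction's barrier against the second's. The largest of the four parts is that of zero-point energy; among pairs of this kind (a hydrogen at the changing bonds in one reaction alone; both from one molecule to more than one) drawn as this one is, computed alike, in which one step leads at all, it is that step in 81 of every 100. With zero-point energy the first reaction's barrier changes by -4.6 and the second reaction's by -2.3 kcal/mol: the lower step, by 2.3 kcal/mol, is the first reaction's.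

The bond N8-H8 sits in the amino group at the end of the chain on C2. Above 2,500 cm-1 the first reaction has twelve modes in the reactant and eleven at the saddle point, the second eleven and eleven; in both the first count equals the number of bonds to hydrogen atoms; N8-H8, the one bond to hydrogen that breaks in the first reaction, stands beside one such mode that is missing at its saddle point; the second reaction has no bond to hydrogen that breaks and keeps every such mode. Both drawings carry methyl groups with bonds to hydrogen, and the calculation sorts the stretches of all such bonds from everything else: of the two zero-point steps the modes above 2,500 cm-1 give -4.9 in the first reaction and -0.6 kcal/mol in the second, 4.3 kcal/mol apart, the lower in the first reaction; all other modes together give +0.3 in the first and -1.7 kcal/mol in the second.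

Read as a pair, the two drawings hand a hydrogen from nitrogen to carbon in one and an acetyl group from nitrogen to oxygen in the other: in this pair, as in 82 of 100 of its kind, the lower zero-point step is that of the reaction with a hydrogen among the atoms whose bonds form or break; here every pair of the kind is counted, whichever step leads, and only the two zero-point steps are compared. Stretches of bonds to hydrogen make up the modes above 2,500 cm-1; the first reaction's saddle point has one such stretch fewer than the reactant, that of the bond to hydrogen that breaks, and that stretch's zero-point energy comes off the barrier; of the 4.3 kcal/mol that the modes above 2,500 cm-1 put between the two zero-point steps, all other modes together take back 2.0 kcal/mol.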